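The drawing `COC(OC)[C:4](=[CH2:2])[CH2:5][O:6][C:1](OC)=[S:3]>>COC(OC)[C:4]([CH2:2][S:3][C:1](OC)=[O:6])=[CH2:5]` puts a dimethoxymethyl group on C4 and a methoxy group on C1, and C2 and C5 are methylene carbons with two hydrogens each.

As drawn, from left to right, this step is a [3,3] rearrangement of an O-allylic thiono compound to the S-allylic thiolo compound, drawn as one step.

What is the molecule on the left? It is an alkene with its double bond between C4 and the methylene end C2. C4 is bonded to C5, C5 to O6, and O6 to C1, a carbon with a double bond to S3. Its reacting atoms run as one chain: S3, C1, O6, C5, C4, C2.

What is the molecule on the right? It is an alkene too, with its double bond between C4 and the methylene end C5. C4 is bonded to C2, C2 to S3, and S3 to C1, a carbon with a double bond to O6.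

Which bonds are new, and which are gone? S3-C2 is the new bond, and O6-C5 is lost. Between the two drawings, C1-O6 rises to a double bond and S3-C1 drops to a single bond. C5-C4 rises to a double bond, and C4-C2 drops to a single bond.

A reaction energy is the difference between the reactant and the product, each at its lowest located minimum; electronic energies in the gas phase are used throughout; only the level of the energy changes: the geometries are those of B3LYP-D3(BJ)/def2-SVP.

This step's reaction energy is -15.0 kcal/mol at B3LYP-D3(BJ)/def2-SVP and -16.5 kcal/mol at ωB97M-V/def2-TZVP; that is a shift of -1.5 kcal/mol.

Over 344 counted steps of this class, the median shift is -1.3 kcal/mol, with eight of ten between -1.9 kcal/mol and -0.8 kcal/mol; among those counted, this step lies inside that span.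

With a further step of this class in hand, the estimate of the reaction energy at ωB97M-V/def2-TZVP is the value at B3LYP-D3(BJ)/def2-SVP less 1.3 kcal/mol, allowing 0.6 kcal/mol (how far the span above reaches from its median); the margin tells how well the one level can stand in for the other in this class, not how accurate either is.

Worked on this step, -15.0 kcal/mol less 1.3 kcal/mol makes -16.3 kcal/mol, against -16.5 kcal/mol at ωB97M-V/def2-TZVP, a gap of 0.2 kcal/mol, inside the margin.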